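The bonds to be made and the bonds that lose order carry their labels in the step as drawn: `CC(=O)[N-:9]/[N+:2](C)=[N:7]/C1CC1.C[CH:6]=[CH2:3]>>CC(=O)[N:9]1[N:2](C)[N:7](C2CC2)[C@@H:6](C)[CH2:3]1`. N7-C6 and N9-C3 are the new bonds. N7-N2 drops to a single bond, and C6-C3 drops to a single bond.

What does each reacting atom carry? N9 bears the acetyl group and a formal negative charge, N2 bears a methyl group and a formal positive charge, and N7 bears the cyclopropyl group. C6 is the alkene carbon with the methyl group, and C3 is the methylene end. The product has a five-membered ring of three nitrogens and two carbons, and it carries no formal charge. The step drawn here, read from left to right, is a 1,3-dipolar cycloaddition of an azimine to an alkene.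

Where do the structures come from? The saddle point and the minima on both sides were optimised at B3LYP-D3(BJ)/def2-SVP, and the transition state found there has an endo shape. Each further level is a single-point energy on those structures. Two questions stay open: how high is the barrier at each level, and how far does the number differ from one level to the next?

How high is it at the level of the geometry? Barriers are counted from the separated molecules; unless something else is named they are given in electronic energy, in the gas phase, at B3LYP-D3(BJ)/def2-SVP. The calculation places in front of this step a barrier of 7.5 kcal/mol in electronic energy above the separated molecules at B3LYP-D3(BJ)/def2-SVP in the gas phase. The whole step, reactants to product, comes with a reaction energy of -47.6 kcal/mol in electronic energy between the separate, relaxed molecules of the two sides at B3LYP-D3(BJ)/def2-SVP in the gas phase.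

What stands at the next level, the one that shares its basis set with the geometry's level? On those same geometries the step has a barrier of 9.8 kcal/mol in electronic energy above the separated molecules at ωB97X-D/def2-SVP//B3LYP-D3(BJ)/def2-SVP in the gas phase. In electronic energy in the gas phase, the change from B3LYP-D3(BJ)/def2-SVP to ωB97X-D/def2-SVP//B3LYP-D3(BJ)/def2-SVP raises the barrier, counted from the separated molecules, by 2.2 kcal/mol. For the whole step this level has a reaction energy of -57.7 kcal/mol in electronic energy between the separate, relaxed molecules of the two sides at ωB97X-D/def2-SVP//B3LYP-D3(BJ)/def2-SVP in the gas phase.

The next level brings a different functional and a different basis set. What does it give? Here the step has a barrier of 9.9 kcal/mol in electronic energy above the separated molecules at M06-2X/6-31G(d)//B3LYP-D3(BJ)/def2-SVP in the gas phase. In electronic energy in the gas phase, the change from B3LYP-D3(BJ)/def2-SVP to M06-2X/6-31G(d)//B3LYP-D3(BJ)/def2-SVP raises the barrier, counted from the separated molecules, by 2.4 kcal/mol. The two sides of the step stand apart by a reaction energy of -56.1 kcal/mol in electronic energy between the separate, relaxed molecules of the two sides at M06-2X/6-31G(d)//B3LYP-D3(BJ)/def2-SVP in the gas phase.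

One level remains, the one here with its particular basis set. What are its numbers? The reactants face a barrier of 14.6 kcal/mol in electronic energy above the separated molecules at ωB97M-V/def2-TZVP//B3LYP-D3(BJ)/def2-SVP in the gas phase. Across the step this level has a reaction energy of -50.7 kcal/mol in electronic energy between the separate, relaxed molecules of the two sides at ωB97M-V/def2-TZVP//B3LYP-D3(BJ)/def2-SVP in the gas phase. In electronic energy in the gas phase, the change from B3LYP-D3(BJ)/def2-SVP to ωB97M-V/def2-TZVP//B3LYP-D3(BJ)/def2-SVP raises the barrier, counted from the separated molecules, by 7.1 kcal/mol.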